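A: How high is the barrier for this molecule?

B: Start with the drawing.

`[CH2:1]1[CH2:4][N:9]([C:5](=[O:7])OC(C)(C)C)[CH2:6][CH2:2][CH:3]1/[CH:8]=C1/C(=NN(C1=O)c1cc(ccc1)C(=O)OCC)C`

A: What moves?

B: The atoms C2-C6-N9-C4-C1-C3 form the moving part, with N9 opposite C3. No bond forms or breaks: this is a piperidine ring moving out of its chair. N9 carries the carbonyl carbon C5, which bears O7 and a tert-butoxy group, and C3 carries C8, the alkene carbon leading out to the pyrazolone ring and its aryl ester. The chair is the one in which C8 on C3 is equatorial. The ring begins as a chair and ends as a boat-like form.

A: Where do the numbers come from?

B: OrbMol v2 (a neural network potential) supplied the energies and geometries.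

A: Before those numbers, tell me the forecast made from the drawing alone.

B: The forecaster took the all-carbon ring as the reference and judged that conjugation with C5 and O7 kept N9 nearly planar throughout the motion. That flat point, it reasoned, relaxed the torsions around N9 and left the ring a little less rigid than cyclohexane. It therefore placed the crest a little lower than in the carbocycle, with part of the eclipsing already paid at the nitrogen. It let the tert-butoxy group rotate along far out, with little effect. It saw the alkenyl group on C3 start equatorial and keep a pseudo-equatorial seat in a twist-boat, at the cost of a small penalty from lost staggering and a slight clash with the hydrogens on C1 and C2. It dismissed the aryl ester as too remote to matter. It then let that penalty offset the relief at the nitrogen and left the end point about where the carbocycle put it.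

A: What came out of the calculation?

B: Gas-phase electronic energy is meant, measured from the starting form. The ring crosses a barrier of 8.3 kcal/mol. The barrier belongs to one starting conformer. The forecast of 10.0 kcal/mol for the barrier was 1.7 kcal/mol too high.

A: And the end point?

B: The second minimum sits 4.4 kcal/mol above the first. The ring pays 3.9 kcal/mol for the reverse step. For the end minus the start the forecast was 5.0 kcal/mol, 0.6 kcal/mol too high.

A: What happens at N9 along the way?

B: At the saddle point the sum of the three bond angles at N9 comes to 360°; it is about 350° in the chair and about 360° in the boat-like form. The departure from flat about N9-C5 is about 0° in the transition structure. The total pucker of the ring goes from 0.56 Å in the chair to 0.62 Å in the transition structure and to 0.75 Å in the boat-like form.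

A: What stands behind the energies?

B: The potential was fitted to ωB97M-V in def2-TZVPD.

A: And what lies outside this path?

B: Other ways out of this chair, and the other chair, were not computed.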